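`C1CC1[C:1]1=[CH:7][CH:2]=[CH:5]C[CH2:9]1`

Question: for the shift of H9 from C9 to C5 in `C1=CCCC(C2CC2)=C1`, what does a forecast made from the structures alone say about the barrier, the two bonds to hydrogen and the place of the transition state, and what does the calculation give for each?

The forecaster could see the two drawn structures, the labels on the reacting atoms and the list of bonds that change. It could see no energy, no length and no bond order. The labelled reaction is `C1CC1[C:1]1=[CH:7][CH:2]=[CH:5]C[CH2:9]1>>C1CC1[C:1]1=[CH:9]C[CH2:5][CH:2]=[CH:7]1`. In the reactant H9 sits on the saturated ring carbon C9, which is joined to C1. The cyclopropyl group stands on C1. From C1 the conjugated chain runs through C7 and C2 to C5. In the step H9-C9 breaks and H9-C5 forms. C9-C1 rises to a double bond and C7-C2 rises to a double bond. C1-C7 drops to a single bond and C2-C5 drops to a single bond. The product is `C1=CC(C2CC2)=CCC1`, again a six-membered ring with two double bonds and with the cyclopropyl group on the same carbon.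

The forecaster reasoned that the hydrogen would pass from one carbon to the other while the double bonds move round the ring, with no intermediate on the way. It reasoned, mistakenly, that the cyclopropyl carbon stays an end of the conjugated chain on both sides (in the product C1 is an inner carbon of that chain), and inferred that the two sides should lie close in energy. From that balance the forecaster concluded that the transition state would be central. The hydrogen was expected to stand at roughly equal distances from both carbons, and the bond to C9 was expected to be slightly the shorter of the two stretched bonds. For the height of the climb the forecaster argued that shifts of this kind in such rings would be slow. It thought that the cyclopropyl group could take a little off the barrier, since it does not stand on either carbon that binds the hydrogen.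

Now the geometry of the saddle point, starting with the new bond. The optimised structure has H9-C5 measuring 1.52 Å at the transition state, against H9-C5 measuring 1.11 Å at the product end of the path. The blind forecast of 1.45 Å for H9-C5 at the transition state was 0.07 Å too short, which counts as a hit. The bond that is given up starts with H9-C9 measuring 1.11 Å at the reactant end of the path, and the saddle point shows H9-C9 measuring 1.52 Å at the transition state. On this second length, the forecast of 1.42 Å for H9-C9 was 0.10 Å too short, which counts as a hit.

How far have the bonds come at that point? Here by bond order is meant the Wiberg bond order in the IAO basis, by charge the IAO charge, at B3LYP-D3(BJ)/def2-SVP. For the pair of bonds to hydrogen, the two forming and breaking bonds have made 50% of their change in bond order on average at the transition state. The carbon frame of the ring shows a bond order of 1.36 for C9-C1 and a bond order of 1.47 for C7-C2. Its other two changing bonds carry a bond order of 1.39 for C1-C7 and a bond order of 1.38 for C2-C5. As to where the saddle point lies on the path, the blind forecast that the transition state would be central holds: the transition state is central.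

The energies remain. Throughout, energies are given in free energy (harmonic, 1 atm) at ωB97M-V/def2-TZVP//B3LYP-D3(BJ)/def2-SVP in the gas phase, unless something else is named, and a barrier is counted from the reactant at its lowest located minimum. Between the two sides the calculation finds a reaction energy in free energy (harmonic, 1 atm) between the separate, relaxed molecules of the two sides at ωB97M-V/def2-TZVP//B3LYP-D3(BJ)/def2-SVP in the gas phase that comes to 0.6 kcal/mol. The climb to the saddle point comes out as a barrier of 41.8 kcal/mol in free energy (harmonic, 1 atm) above the reactant at its lowest located minimum at ωB97M-V/def2-TZVP//B3LYP-D3(BJ)/def2-SVP in the gas phase. Set against that number, the blind forecast of 36.0 kcal/mol for the barrier in free energy (harmonic, 1 atm) above the reactant at its lowest located minimum at ωB97M-V/def2-TZVP//B3LYP-D3(BJ)/def2-SVP in the gas phase was 5.8 kcal/mol too low.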